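`C[O:9][CH:1](N)[CH2:7][CH2:8]N`

The ring of atoms in which the bonds change has four members at the saddle point, C1, C7, C8 and O9, in this reaction: `C[O:9][CH:1](N)[CH2:7][CH2:8]N>>C[O:9][CH2:7][CH:1](N)[CH2:8]N`. In this step, as in every member of its class, a carbon-carbon bond forms, a carbon-oxygen bond forms, a carbon-carbon bond breaks and a carbon-oxygen bond breaks; the members are steps that start from one molecule, all from two public data sets and recomputed here. In the steps of one class the same bonds change and the same ones share an atom; the members have at most 10 non-hydrogen atoms.

What is the reactant? It is an open chain of three carbons, running C1, C7, C8. C1 bears an amino group, one hydrogen and O9, and O9 carries a methyl group. C7 is a methylene bonded to C1 and to C8. C8 is a methylene at the end of the chain, and it bears the second amino group.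

Which bonds change, and at which atoms? At C1, the C1-O9 bond breaks and the C1-C8 bond forms. At C7, the C7-C8 bond breaks and the C7-O9 bond forms. The bond between C1 and C7 lies across the ring of reacting atoms, and it appears in both drawn structures.

What is new in the product? It is an isomer of the reactant, with C1-C8 and C7-O9 as its new bonds. C1 now stands in the middle of the chain, bearing its amino group and one hydrogen between C7 and C8. C7 is now a methylene at the end of the chain, and it bears the methoxy group through O9.

Both barriers count from the minimum at the reactant end of the path, at B3LYP-D3(BJ)/def2-SVP in the gas phase, with geometries and harmonic frequencies of that level; in this class one molecule passes through the saddle point. To the electronic barrier is added the change in zero-point energy, the energy that a molecule's vibrations keep even at absolute zero. In electronic energy the barrier is 89.7 kcal/mol, with zero-point energy 84.5 kcal/mol: this step's correction comes to -5.2 kcal/mol. 92 of this class's steps give a median correction of -4.3 kcal/mol; their middle four fifths span -5.2 kcal/mol to -3.1 kcal/mol; the step told here lies at the lower end of that range. A margin of 1.2 kcal/mol around the electronic barrier less 4.3 kcal/mol took in at least four in five of these steps: keep it for a further step. Here: 89.7 kcal/mol less 4.3 kcal/mol leaves 85.4 kcal/mol, against 84.5 kcal/mol computed: 0.9 kcal/mol apart, inside the margin.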